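What happens to the bonds when this substituted furan closes on itself, and how do I read the barrier of that step?

Start with the drawing, `C[c:9]1[cH:6]o[cH:3][c:7]1N>>C[C:9]1=[C:7](N)[CH:3]2O[CH:6]21`, where the five-membered ring carries a methyl group on C9 and an amino group on C7, while C3 and C6, the two carbons bonded to the ring oxygen, bear one hydrogen each. What changes in this step is this: a carbon-carbon bond forms, an aromatic carbon-carbon bond becomes a double bond, two aromatic carbon-carbon bonds become single bonds and two aromatic carbon-oxygen bonds become single bonds; the class of this step holds steps that start from one molecule, taken from a public data set and computed anew, that share one pattern of such changes with it. For the class it counts which bonds change and which of them share an atom, nothing else in the molecule; no member has more than 10 non-hydrogen atoms.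

The reactant is a furan in which the two substituted carbons, C7 and C9, are neighbours, with C7 bonded to C3 and C9 bonded to C6. One bond forms: C3-C6, which runs across the ring and joins the two carbons on either side of the oxygen. C7-C3 drops to a single bond and C9-C6 drops to a single bond, while C7-C9 rises to a double bond. The product has two new rings, a three-membered ring that holds the oxygen and a four-membered ring of carbon, fused along the new bond. C3 and C6 now each bear a hydrogen and the bridging oxygen, and C7 and C9 are the ends of the double bond, with the amino group on C7 and the methyl group on C9.

Both barriers count from the minimum at the reactant end of the path, at B3LYP-D3(BJ)/def2-SVP in the gas phase, with geometries and harmonic frequencies of that level; in this class one molecule passes through the saddle point. Vibrations keep half a quantum each even at absolute zero: the zero-point energy; its change on the way to the saddle point goes into the barrier. In electronic energy the barrier is 96.6 kcal/mol, with zero-point energy 93.3 kcal/mol: this step's correction comes to -3.3 kcal/mol. 57 of this class's steps give a median correction of -2.8 kcal/mol; their middle four fifths span -3.2 kcal/mol to -2.1 kcal/mol; the step told here lies under that range. The rule to carry over: electronic barrier less 2.8 kcal/mol gives the barrier with zero-point energy, within 0.7 kcal/mol for at least four in five counted steps. Applied here the rule yields 93.8 kcal/mol, the calculation 93.3 kcal/mol; that leaves 0.5 kcal/mol, which is inside the margin; the margin is the greater distance from the median to an end of the range, so a step past the end nearer the median may still fall inside it.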